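What can be read off the drawings before anything is computed? The furan `CO[c:8]1[cH:1][cH:7]o[cH:3]1` has its ring oxygen between C3 and C7, and a methoxy group on C8, the ring carbon next to C3. C7 has C1 as its carbon neighbour, and both of these carry only hydrogen. The imine `C/[N:4]=[CH:5]/C1CC1` has a double bond between C5 and N4, with a cyclopropyl group on C5 and a methyl group on N4.

Which bonds have to form? C3 and C7, the two ends of the diene, must each bond to one atom of the imine, and there are two ways of pairing them. The para pairing, drawn in `CO[c:8]1[cH:1][cH:7]o[cH:3]1.C/[N:4]=[CH:5]/C1CC1>>CO[C:8]1=[CH:1][C@@H:7]2O[C@H:3]1[N:4](C)[C@H:5]2C1CC1`, closes C7-C5 and C3-N4. The meta pairing, drawn in `CO[c:8]1[cH:1][cH:7]o[cH:3]1.C/[N:4]=[CH:5]/C1CC1>>CO[C:8]1=[CH:1][C@H:7]2O[C@@H:3]1[C@H:5](C1CC1)[N:4]2C`, closes C3-C5 and C7-N4. Each pairing comes in an exo and an endo form, named by the cyclopropyl group, which gives four paths from the same two molecules. Their products are `CO[C:8]1=[CH:1][C@@H:7]2O[C@H:3]1[N:4](C)[C@H:5]2C1CC1` for exo para, `CO[C:8]1=[CH:1][C@H:7]2O[C@@H:3]1[C@H:5](C1CC1)[N:4]2C` for exo meta, `CO[C:8]1=[CH:1][C@H:7]2O[C@@H:3]1[C@@H:5](C1CC1)[N:4]2C` for endo meta and `CO[C:8]1=[CH:1][C@@H:7]2O[C@H:3]1[N:4](C)[C@@H:5]2C1CC1` for endo para. In each path C5-N4 drops to a single bond and C1-C8 rises to a double bond. In all four the reacting atoms form a ring of six atoms at the transition state.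

Which of the four should have the lowest barrier? The forecaster reasoned that the methoxy group on C8 would make C3 the most nucleophilic furan atom. The forecaster reasoned that the imine would be electrophilic at C5, and that C3 should therefore seek out C5. The meta paths should thus lie clearly below the para paths, which would force C3 onto the nitrogen. The forecaster argued that an endo approach would bring the cyclopropyl group against the furan ring, so exo should lie below endo within each pairing. That gap was thought to be smaller than the one between meta and para. The endo para path would then come last.

Unless something else is named, barriers are counted from the separated molecules and given in electronic energy, in the gas phase, at ωB97M-V/def2-TZVP//B3LYP-D3(BJ)/def2-SVP. The blind forecast that the barriers would rise in the order the exo meta path, the endo meta path, the exo para path and the endo para path holds as far as the calculation tells them apart: in rising order of the barrier in electronic energy above the separated molecules at ωB97M-V/def2-TZVP//B3LYP-D3(BJ)/def2-SVP in the gas phase: the exo meta path, 26.1 kcal/mol; the endo meta path, 27.2 kcal/mol, and the exo para path, 27.6 kcal/mol, about the same; the endo para path, 30.9 kcal/mol.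

How does the exo meta path stand against its endo partner? The exo meta path is favoured over the endo meta path, of the paths computed, and the barrier in electronic energy above the separated molecules at ωB97M-V/def2-TZVP//B3LYP-D3(BJ)/def2-SVP in the gas phase of the exo meta path lies 1.1 kcal/mol below that of the endo meta path. And against the two para paths? The barrier in electronic energy above the separated molecules at ωB97M-V/def2-TZVP//B3LYP-D3(BJ)/def2-SVP in the gas phase of the exo meta path lies 1.5 kcal/mol below that of the exo para path. The barrier in electronic energy above the separated molecules at ωB97M-V/def2-TZVP//B3LYP-D3(BJ)/def2-SVP in the gas phase of the exo meta path lies 4.8 kcal/mol below that of the endo para path.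

Barriers are only heights, so what do the saddle points themselves look like? For that question, by bond order is meant the Wiberg bond order in the IAO basis, by charge the IAO charge, at B3LYP-D3(BJ)/def2-SVP. Where on the path does each one stand? The transition state is central in all four paths. How far have the two new bonds come? On the meta side, on average the two forming bonds stand at 48% of their change in bond order at the transition state of the exo meta path, and on average the two forming bonds stand at 49% of their change in bond order at the transition state of the endo meta path. On the para side, on average the two forming bonds stand at 48% of their change in bond order at the transition state of the exo para path, and on average the two forming bonds stand at 50% of their change in bond order at the transition state of the endo para path.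

An average can hide an uneven pair, so how evenly is the work shared? The exo meta path has a synchronicity of 0.89 at the transition state of the exo meta path, and the endo meta path has a synchronicity of 0.94 at the transition state of the endo meta path. The exo para path has a synchronicity of 0.92 at the transition state of the exo para path, and the endo para path has a synchronicity of 0.87 at the transition state of the endo para path.

Where does the charge sit? The exo meta path shows a charge of -0.33 e on N4 at the transition state of the exo meta path, and the endo meta path shows a charge of -0.32 e on N4 at the transition state of the endo meta path. The exo para path shows a charge of -0.31 e on N4 at the transition state of the exo para path, and the endo para path shows a charge of -0.33 e on N4 at the transition state of the endo para path. And the ring carbon bonding to the nitrogen? The exo meta path shows a charge of 0.12 e on C7 at the transition state of the exo meta path, and the endo meta path shows a charge of 0.12 e on C7 at the transition state of the endo meta path. The exo para path shows a charge of 0.09 e on C3 at the transition state of the exo para path, and the endo para path shows a charge of 0.06 e on C3 at the transition state of the endo para path.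

What do the products hold once they have relaxed? In rising order of the reaction energy in electronic energy between the separate, relaxed molecules of the two sides at ωB97M-V/def2-TZVP//B3LYP-D3(BJ)/def2-SVP in the gas phase: the exo para path, -8.0 kcal/mol, and the endo meta path, -7.7 kcal/mol, and the endo para path, -7.3 kcal/mol, and the exo meta path, -7.1 kcal/mol, about the same.

One check remains: what do the same four saddle points give at the level of the geometries? The exo meta path has a 23.8 kcal/mol barrier in electronic energy above the separated molecules at B3LYP-D3(BJ)/def2-SVP in the gas phase on the exo meta path. The endo meta path has a 24.7 kcal/mol barrier in electronic energy above the separated molecules at B3LYP-D3(BJ)/def2-SVP in the gas phase on the endo meta path. The exo para path has a 24.8 kcal/mol barrier in electronic energy above the separated molecules at B3LYP-D3(BJ)/def2-SVP in the gas phase on the exo para path. The endo para path has a 28.6 kcal/mol barrier in electronic energy above the separated molecules at B3LYP-D3(BJ)/def2-SVP in the gas phase on the endo para path.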